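Let's begin with what the forecaster could see, and what it could not. It had the structures, the bonds that change, the level and the medium, and it had no number from the calculation. You start from the same place: `C/[CH:4]=[CH:2]/CCC/[CH:8]=[CH:6]/[C:3](C(F)(F)F)=[CH2:9]>>C[C@@H:4]1[CH2:9][C:3](C(F)(F)F)=[CH:6][C@@H:8]2CCC[C@H:2]21`. The step drawn here, read from left to right, is an intramolecular Diels-Alder reaction.

What can you read off this drawing? The atoms C9, C3, C6 and C8 make up a four-carbon unit with a double bond at each end of the row. C3 carries the trifluoromethyl group. C2 and C4 share the third double bond, and C4 carries a methyl group. A tether of three methylene groups links C2 to C8. Two bonds form, C9-C4 and C8-C2. C3-C6 rises to a double bond, while C9-C3, C6-C8 and C4-C2 each drop to a single bond. The product has a six-membered ring fused to a five-membered ring.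

What did the forecaster make of this? The forecaster judged C4-C2 to be essentially unactivated. The forecaster reasoned that the methyl group would donate only weakly, and that the trifluoromethyl group would pull electron density from the four-carbon unit. It thought that no strong match of donor and acceptor would arise. It assumed that the lowest reactant minimum would have an extended four-carbon unit and an extended tether. The forecaster pictured a transition state that would need the four-carbon unit turned about C3-C6 and the tether folded. It reasoned that the trans ring fusion would add a further cost in the forming ring. The forecaster judged that these costs and the weak activation would fix the barrier.

The forecaster turned next to the two forming bonds. The forecaster argued that the short tether would hold C2 close to C8 from the start. It reasoned that the methyl group on C4 would slow the approach of C9 to C4. It expected C8-C2 to be clearly the shorter bond at the transition state, and it expected C9-C4 to be the longer one. The forecaster concluded that a transition state with one bond advanced and the other still long would be central.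

Now to the calculation. What follows is electronic energy at M06-2X/def2-TZVP on geometries from B3LYP-D3(BJ)/def2-SVP in the gas phase wherever nothing else is named, with each barrier counted from the reactant at its lowest located minimum. How high is the climb? Set several levels side by side, and the barrier in electronic energy above the reactant at its lowest located minimum in the gas phase, always with the saddle point and the minima on both sides as optimised at B3LYP-D3(BJ)/def2-SVP, comes to 21.7 kcal/mol at B3LYP-D3(BJ)/def2-SVP, 25.3 kcal/mol at B3LYP-D3(BJ)/def2-TZVP, 25.8 kcal/mol at M06-2X/6-311+G(d,p), 28.6 kcal/mol at ωB97X-D/def2-TZVP and 27.5 kcal/mol at M06-2X/def2-TZVP. The blind forecast of 30.0 kcal/mol for the barrier in electronic energy above the reactant at its lowest located minimum at M06-2X/def2-TZVP//B3LYP-D3(BJ)/def2-SVP in the gas phase was 2.5 kcal/mol too high.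

How much does a surrounding medium move this? Going from the gas phase to the SMD (solvation model based on density) continuum model of acetonitrile at B3LYP-D3(BJ)/def2-SVP, in electronic energy, moves the barrier, counted from the reactant at its lowest located minimum, by 0.0 kcal/mol, which counts as about the same. And toluene? Going from the gas phase to the SMD (solvation model based on density) continuum model of toluene at B3LYP-D3(BJ)/def2-SVP, in electronic energy, moves the barrier, counted from the reactant at its lowest located minimum, by 0.3 kcal/mol, which counts as about the same. For the two ends of the step, the calculation places a reaction energy of -34.9 kcal/mol in electronic energy between the separate, relaxed molecules of the two sides at M06-2X/def2-TZVP//B3LYP-D3(BJ)/def2-SVP in the gas phase.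

Now you can look at the saddle point itself. The optimised structure has a single imaginary frequency of 467i cm-1, and the path has a single stage. In that mode, C9-C4 makes up 60% of the stretching of the two forming bonds in the imaginary mode, and C8-C2 makes up 40% of the stretching of the two forming bonds in the imaginary mode.

Look at the methyl end of the new ring, where the saddle point shows C9-C4 at 2.26 Å at the transition state. The forecast of 2.40 Å for C9-C4 was 0.14 Å too long, which counts as a hit. At the tether end stands C8-C2 at 2.24 Å. The forecast of 2.15 Å for C8-C2 was 0.09 Å too short, which counts as a hit. For comparison, set beside these C9-C4 at 1.56 Å at the product end of the path and C8-C2 at 1.54 Å.

One matter of bookkeeping comes in here: bond orders are Wiberg bond orders in the IAO basis and charges are IAO charges, at B3LYP-D3(BJ)/def2-SVP. So how far have the bonds come? The forming pair shows C9-C4 with a bond order of 0.36 at the transition state and C8-C2 with a bond order of 0.33. Inside the four-carbon unit you find C3-C6 with a bond order of 1.32, C9-C3 with a bond order of 1.49 and C6-C8 with a bond order of 1.50. On the methyl-bearing side stands C4-C2 with a bond order of 1.50. At the transition state, C9-C4 and C8-C2 are about equally far along, with a synchronicity of 0.96 at the transition state. C9-C4 has made 37% of its change in bond order at the transition state, and C8-C2 has made 34% of its change in bond order. On average the two forming bonds stand at 35% of their change in bond order. The blind forecast that the transition state would be central does not hold: the transition state is early.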